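`Br[c:1]1[cH:7][cH:6]o[cH:5]1.NC(=O)[CH:2]=[CH2:4]`

Two carbon-carbon bonds have to be made in this step: C6-C4 forms and C5-C2 forms. No bond is broken outright. In the drawn structures C6-C7 drops to a single bond, C1-C5 drops to a single bond and C4-C2 drops to a single bond, while C7-C1 rises to a double bond. The whole change is `Br[c:1]1[cH:7][cH:6]o[cH:5]1.NC(=O)[CH:2]=[CH2:4]>>NC(=O)[C@@H:2]1[C@@H:5]2O[C@@H:6]([CH:7]=[C:1]2Br)[CH2:4]1`. The furan `Br[c:1]1[cH:7][cH:6]o[cH:5]1` carries bromine on C1, and its two carbons next to the ring oxygen, C5 and C6, are the ones that become bonded to the alkene of `NC(=O)[CH:2]=[CH2:4]`. In that alkene C2 bears the amide group and C4 is the methylene end. The product `NC(=O)[C@@H:2]1[C@@H:5]2O[C@@H:6]([CH:7]=[C:1]2Br)[CH2:4]1` is bicyclic, with the oxygen bridging C5 and C6 and the bromine still on C1.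

At the saddle point the reacting atoms form a ring of six atoms, and the arrangement is exo, with the amide carbonyl group s-cis to the reacting C4-C2 double bond. The saddle point and the minima on both sides were optimised at B3LYP-D3(BJ)/def2-SVP in the gas phase; the other levels discussed are single points on those structures.

How high is the barrier, and how does the number depend on the level at which it is evaluated? A convention is needed before any energy: barriers are counted from the separated molecules; unless something else is named they are given in electronic energy, in the gas phase, at B3LYP-D3(BJ)/def2-SVP. For the geometry's own level the result is a barrier of 15.0 kcal/mol in electronic energy above the separated molecules at B3LYP-D3(BJ)/def2-SVP in the gas phase, and the step as a whole has a reaction energy of -15.6 kcal/mol in electronic energy between the separate, relaxed molecules of the two sides at B3LYP-D3(BJ)/def2-SVP in the gas phase.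

What does the same functional give with the other basis set? The single points yield a barrier of 18.4 kcal/mol in electronic energy above the separated molecules at B3LYP-D3(BJ)/def2-TZVP//B3LYP-D3(BJ)/def2-SVP in the gas phase. As for the shift, set against B3LYP-D3(BJ)/def2-SVP, B3LYP-D3(BJ)/def2-TZVP//B3LYP-D3(BJ)/def2-SVP raises the barrier, counted from the separated molecules, by 3.4 kcal/mol, both in electronic energy in the gas phase. The accompanying value for the whole step is a reaction energy of -10.4 kcal/mol in electronic energy between the separate, relaxed molecules of the two sides at B3LYP-D3(BJ)/def2-TZVP//B3LYP-D3(BJ)/def2-SVP in the gas phase.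

The remaining level differs in both functional and basis set. Here the calculation finds a barrier of 14.7 kcal/mol in electronic energy above the separated molecules at M06-2X/6-31G(d)//B3LYP-D3(BJ)/def2-SVP in the gas phase, along with a reaction energy of -21.5 kcal/mol in electronic energy between the separate, relaxed molecules of the two sides at M06-2X/6-31G(d)//B3LYP-D3(BJ)/def2-SVP in the gas phase. For the barrier, set against B3LYP-D3(BJ)/def2-SVP, M06-2X/6-31G(d)//B3LYP-D3(BJ)/def2-SVP moves the barrier, counted from the separated molecules, by 0.3 kcal/mol, which counts as about the same, both in electronic energy in the gas phase.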